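Question: how high is the barrier for the fragmentation `C[C@@H:7]([CH:2]=[O:8])[C:1](=O)[NH2:3]>>[O+:8]#[C-:2].C[CH:7]=[C:1]=O.[NH3:3]`, and how does that number move when the level of theory is changed on the same set of optimised geometries?

Answer. In the reactant `C[C@@H:7]([CH:2]=[O:8])[C:1](=O)[NH2:3]` the carbon C7 carries four things: a methyl group, a hydrogen, the aldehyde carbon C2 and the amide carbon C1. C2 bears the hydrogen H2 and the oxygen O8. C1 bears its own oxygen and the amino nitrogen N3. The products are carbon monoxide `[O+:8]#[C-:2]`, the ketene `C[CH:7]=[C:1]=O` and ammonia `[NH3:3]`.

From these drawings the bond changes can be read directly. N3-H2 forms. C2-H2 breaks. C1-N3 breaks, and C7-C2 breaks. C7-C1 rises to a double bond, and C2-O8 rises to a triple bond. At the saddle point the reacting atoms H2, C2, C7, C1 and N3 form a ring of five atoms.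

Three fragments come out of one molecule, with three bonds broken and one made. How high is the saddle point above the reactant minimum, and where does the product end of the path lie?

The convention comes next: unless something else is named, an energy here is an electronic energy at B3LYP-D3(BJ)/def2-SVP in the gas phase, and a barrier is counted from the minimum at the reactant end of the path. For the climb the calculation gives a barrier of 56.1 kcal/mol in electronic energy above the minimum at the reactant end of the path at B3LYP-D3(BJ)/def2-SVP in the gas phase. For the balance of the step it gives a reaction energy in electronic energy between the minima at the two ends of the path at B3LYP-D3(BJ)/def2-SVP in the gas phase that comes to 41.6 kcal/mol.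

What does the same level give when its dispersion correction is left off? The calculation gives a barrier of 56.5 kcal/mol in electronic energy above the minimum at the reactant end of the path at B3LYP/def2-SVP//B3LYP-D3(BJ)/def2-SVP in the gas phase. As for the shift, in electronic energy in the gas phase, the change from B3LYP-D3(BJ)/def2-SVP to B3LYP/def2-SVP//B3LYP-D3(BJ)/def2-SVP moves the barrier, counted from the minimum at the reactant end of the path, by 0.4 kcal/mol, which counts as about the same. Between the two ends of the path the calculation gives a reaction energy in electronic energy between the minima at the two ends of the path at B3LYP/def2-SVP//B3LYP-D3(BJ)/def2-SVP in the gas phase that comes to 39.7 kcal/mol.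

What does the third level give, with another functional and another basis set? Here the calculation gives a barrier of 58.7 kcal/mol in electronic energy above the minimum at the reactant end of the path at ωB97M-V/def2-TZVP//B3LYP-D3(BJ)/def2-SVP in the gas phase. For the balance of the step it gives a reaction energy in electronic energy between the minima at the two ends of the path at ωB97M-V/def2-TZVP//B3LYP-D3(BJ)/def2-SVP in the gas phase that comes to 32.7 kcal/mol. As for the shift of the barrier, in electronic energy in the gas phase, the change from B3LYP-D3(BJ)/def2-SVP to ωB97M-V/def2-TZVP//B3LYP-D3(BJ)/def2-SVP raises the barrier, counted from the minimum at the reactant end of the path, by 2.6 kcal/mol.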